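`CS/[CH:5]=[CH:3]/[CH:1]=[CH2:9].c1cc(C[CH:8]=[O:2])co1`

Two bonds have to be made in this step, C9-C8 and C5-O2: `CS/[CH:5]=[CH:3]/[CH:1]=[CH2:9].c1cc(C[CH:8]=[O:2])co1>>CS[C@@H:5]1[CH:3]=[CH:1][CH2:9][C@@H:8](Cc2ccoc2)[O:2]1`. C9-C1, C3-C5 and C8-O2 each drop to a single bond, and C1-C3 rises to a double bond. The methylene end of the diene, C9, closes onto the carbonyl carbon C8 of the aldehyde, and the carbonyl oxygen O2 closes onto C5, the carbon that carries the methylthio group. The product has a six-membered ring of O2, C5, C3, C1, C9 and C8, with the methylthio group on C5 and the furylmethyl group on C8. The furan ring stands unchanged on both sides of the arrow. The step drawn here, read from left to right, is a hetero-Diels-Alder reaction of a diene with a heterodienophile.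

The saddle point of this step and the minima on both sides were optimised at B3LYP-D3(BJ)/def2-SVP in the gas phase. At that saddle point the reacting atoms form a ring of six atoms, and the transition state is exo. M06-2X/6-31G(d) and ωB97X-D/def2-TZVP then enter as single points on those geometries. What does going from the geometry's own level to each of the others do to the barrier? How high is the barrier at each level, and what reaction energy belongs to each?

Unless something else is named, barriers are counted from the separated molecules and given in electronic energy, in the gas phase, at B3LYP-D3(BJ)/def2-SVP. The shifts come ahead of the barriers themselves, taken in the order in which the two single-point levels were named above. From B3LYP-D3(BJ)/def2-SVP to M06-2X/6-31G(d)//B3LYP-D3(BJ)/def2-SVP the barrier, counted from the separated molecules, rises by 2.3 kcal/mol; both barriers are in electronic energy in the gas phase. The second single-point level has its own functional and its own basis set. From B3LYP-D3(BJ)/def2-SVP to ωB97X-D/def2-TZVP//B3LYP-D3(BJ)/def2-SVP the barrier, counted from the separated molecules, rises by 6.3 kcal/mol; both barriers are in electronic energy in the gas phase. With the shifts in hand, the barriers themselves can be set down level by level. On the geometries optimised at B3LYP-D3(BJ)/def2-SVP, the saddle point's and those of the minima on both sides, the barrier in electronic energy above the separated molecules in the gas phase comes to 14.6 kcal/mol at B3LYP-D3(BJ)/def2-SVP, 16.9 kcal/mol at M06-2X/6-31G(d) and 20.9 kcal/mol at ωB97X-D/def2-TZVP.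

Now the energy of the step as a whole, in the same order of levels. For the reactants and the product, the calculation gives a reaction energy that comes to -30.3 kcal/mol in electronic energy between the separate, relaxed molecules of the two sides at B3LYP-D3(BJ)/def2-SVP in the gas phase. Next stands a reaction energy that comes to -36.8 kcal/mol in electronic energy between the separate, relaxed molecules of the two sides at M06-2X/6-31G(d)//B3LYP-D3(BJ)/def2-SVP in the gas phase. The last entry is a reaction energy that comes to -29.2 kcal/mol in electronic energy between the separate, relaxed molecules of the two sides at ωB97X-D/def2-TZVP//B3LYP-D3(BJ)/def2-SVP in the gas phase.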